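`COC/[CH:9]=[S+:2]/[O-:5].COC(=O)C[C:7]#[CH:4]`

Five atoms make up the ring in which the bonds change at the transition state: C9, S2 and O5 of `COC/[CH:9]=[S+:2]/[O-:5]`, and C7 and C4 of the alkyne `COC(=O)C[C:7]#[CH:4]`. The reaction as drawn is `COC/[CH:9]=[S+:2]/[O-:5].COC(=O)C[C:7]#[CH:4]>>COC[C@H:9]1[S:2][O:5][CH:4]=[C:7]1CC(=O)OC`. Two bonds form, C9-C7 and O5-C4, and a five-membered ring closes. In the product as drawn, C9-S2 drops to a single bond and C7-C4 drops from a triple to a double bond.

The second reaction keeps the first molecule and exchanges one group on the alkyne, which becomes `FC(F)(F)[C:7]#[CH:4]`; it is drawn as `COC/[CH:9]=[S+:2]/[O-:5].FC(F)(F)[C:7]#[CH:4]>>COC[C@H:9]1[S:2][O:5][CH:4]=[C:7]1C(F)(F)F`. A trifluoromethyl group stands where the (methoxycarbonyl)methyl group stood. Both groups sit on C7, an atom that gains a bond in this step, and C4 is its neighbour in the alkyne.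

Several matters stand open. How high is the barrier in each member? How far has each new bond come once the group is exchanged? What charge sits on the two alkyne carbons?

For all that comes, energies are given in electronic energy at ωB97M-V/def2-TZVP//B3LYP-D3(BJ)/def2-SVP in the gas phase and a barrier is counted from the separated molecules, unless something else is named. Turning to the height of the step, going from the (methoxycarbonyl)methyl member to the trifluoromethyl member lowers the barrier in electronic energy above the separated molecules at ωB97M-V/def2-TZVP//B3LYP-D3(BJ)/def2-SVP in the gas phase by 4.0 kcal/mol, from 19.9 kcal/mol to 15.9 kcal/mol. The energies from the geometry stage offer a second view: the barrier in electronic energy above the separated molecules at B3LYP-D3(BJ)/def2-SVP in the gas phase for the trifluoromethyl member, 4.1 kcal/mol, is lower than that for the (methoxycarbonyl)methyl member, 7.5 kcal/mol.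

Now the two transition states, with one convention for what comes next: by bond order is meant the Wiberg bond order in the IAO basis, by charge the IAO charge, at B3LYP-D3(BJ)/def2-SVP. The exchanged group stands on C7. The bond to ask about is C9-C7, the new bond at that carbon, with O5-C4 as its counterpart across the ring. In the calculation, at the transition state of the (methoxycarbonyl)methyl member, C9-C7 and O5-C4 are about equally far along. The other member gives its own answer: O5-C4 and C9-C7 are about equally far along at the transition state of the trifluoromethyl member. Along the path, the transition state is early in both members. Set side by side, the two members are about the same in the mean share of their change in bond order that the two forming bonds have made, the charge on C9, the charge on O5 and the synchronicity, all at the transition state.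

At the end of the step, the reaction energy in electronic energy between the separate, relaxed molecules of the two sides at ωB97M-V/def2-TZVP//B3LYP-D3(BJ)/def2-SVP in the gas phase for the (methoxycarbonyl)methyl member, -55.5 kcal/mol, is higher than that for the trifluoromethyl member, -61.2 kcal/mol.

The remaining contrast lies on the two alkyne carbons. At the carbon that bears the group, the charge on C7 at the transition state of the trifluoromethyl member, -0.18 e, is more negative than that at the transition state of the (methoxycarbonyl)methyl member, -0.08 e. At its neighbour, the charge on C4 at the transition state of the (methoxycarbonyl)methyl member, -0.12 e, is more negative than that at the transition state of the trifluoromethyl member, -0.06 e. Does the barrier go with the charge on C4 in this pair?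

In this pair the lower barrier in electronic energy above the separated molecules at ωB97M-V/def2-TZVP//B3LYP-D3(BJ)/def2-SVP in the gas phase goes with the less negative charge on C4 at the transition state.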